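`CO[C:2]([O:1][CH2:7][C:4](C1OCCO1)=[CH2:3])=[S:9]>>CO[C:2](=[O:1])[S:9][CH2:3][C:4](C1OCCO1)=[CH2:7]`

`CO[C:2]([O:1][CH2:7][C:4](c1ccccc1)=[CH2:3])=[S:9]>>CO[C:2](=[O:1])[S:9][CH2:3][C:4](c1ccccc1)=[CH2:7]`

One class holds both reactions shown: taken from left to right as drawn, either one is a [3,3] rearrangement of an O-allylic thiono compound to the S-allylic thiolo compound, drawn as one step.

Both reactions share one skeleton: C2 carries a methoxy group, and C7, C4 and C3 form a three-carbon chain. On the left-hand side of each reaction, in the 1,3-dioxolan-2-yl member and the phenyl member alike, C2 bears a double bond to S9 and a single bond to O1; O1 is bonded to C7, and C3 is the terminal methylene group of the chain. On the right-hand side, C2 bears a double bond to O1 and a single bond to S9; S9 is bonded to C3, and C7 is the terminal methylene group. The right-hand side has S9-C3 as a new bond, and O1-C7 is gone. C2-O1 rises to a double bond and S9-C2 drops to a single bond; C7-C4 rises to a double bond and C4-C3 drops to a single bond. The one group that is changed is the substituent on C4: the 1,3-dioxolan-2-yl member has a five-membered ring with two oxygen atoms there, bonded through the carbon between them, and the phenyl member has a phenyl ring. On each side this group sits directly on C4, an atom whose bonds change.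

Two reaction energies within 1.0 kcal/mol of each other are too close to call; otherwise the more negative one is named as the lower; right-hand side less left-hand side, taken between the reactant and the product, each at its lowest located minimum: that is either member's reaction energy; reactants and products keep their gas-phase structures, and the solvent model is applied to these in a single-point calculation; neither the kind of energy nor the level changes: each number is an electronic reaction energy at B3LYP-D3(BJ)/def2-SVP. The 1,3-dioxolan-2-yl member's reaction energy in the gas phase amounts to -12.8 kcal/mol, the phenyl member's to -15.0 kcal/mol: the phenyl member is lower in reaction energy by 2.2 kcal/mol. In a conductor-like polarizable continuum model of acetonitrile, -12.5 kcal/mol is computed as the reaction energy of the 1,3-dioxolan-2-yl member, -14.4 kcal/mol as that of the phenyl member, so that the phenyl member lies 1.9 kcal/mol lower. Subtracting the 1,3-dioxolan-2-yl member's reaction energy from the phenyl member's gives the energy of a formal exchange: the phenyl member's reaction forwards, the 1,3-dioxolan-2-yl member's backwards. From the gas phase to the conductor-like model of acetonitrile, +0.3 kcal/mol is the shift of the 1,3-dioxolan-2-yl member's reaction energy and +0.6 kcal/mol that of the phenyl member's: the difference goes from -2.2 kcal/mol to -1.9 kcal/mol, a change of 0.3 kcal/mol. From 121 reactions of this class 143 pairs were formed and counted: the median shift of a reaction energy is 0.4 kcal/mol in size, the median change of a difference 0.3 kcal/mol; eight in ten differences change by 0.6 kcal/mol or less; of 64 pairs with a lower member in the gas phase, that member is still the lower in the conductor-like model of acetonitrile in 52, the other one in none, and the call is too close in 12; this pair is part of that count. For a pair of the class that was not counted, estimate the difference in the conductor-like model of acetonitrile by the one in the gas phase; eight times out of ten the two lie within 0.6 kcal/mol; the ranking is kept in 52 of 64 ranked pairs; one reaction energy alone shifts by 0.4 kcal/mol in the median, more than the 0.3 kcal/mol of a difference but short of double; agreement between the two settings is counted; the accuracy of the continuum model is a separate matter. Held against that rule, this pair's difference changes by 0.3 kcal/mol, within the rule's 0.6 kcal/mol; and the phenyl member keeps the lower reaction energy from the gas phase to the conductor-like model of acetonitrile.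

How often such an estimate holds was counted on some computed cases of the class; for further cases it may hold less often.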